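Start with the groups in `C[C:8](C)=[C:9]=O.CC(C)[C:4](C)=[C:5]=O>>CC(C)[C@:4]1(C)[C:9](=O)[C:8](C)(C)[C:5]1=O`: C8 carries two methyl groups, C4 carries one methyl group and one isopropyl group, C9 is bonded to C8 and an oxygen, and C5 is bonded to C4 and an oxygen. The step drawn here, read from left to right, is a [2+2] cycloaddition of two ketenes to a cyclobutane-1,3-dione.

Notes to self on the left side. There are two molecules, and each has a run of three atoms held by two double bonds: C8, C9 and oxygen in one, C4, C5 and oxygen in the other. The alkyl groups all stand on the end carbons C8 and C4, while C9 and C5, the carbons in the middle of those runs, bear none. The branching carbon of the isopropyl group is bonded directly to C4, and it holds one hydrogen and two methyl groups of its own, so the branch begins right at a reacting atom. On the other molecule, both groups at C8 are plain methyl groups.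

Now the bonds. Two bonds form, and each one links the two molecules: C8-C5 forms between the dimethyl end of one molecule and the middle carbon of the other, and C9-C4 forms between the middle carbon of the dimethyl molecule and the end carbon that bears the isopropyl group. C8-C9 drops to a single bond, and C4-C5 drops to a single bond. The two oxygens stay doubly bonded to C9 and C5 as drawn.

What is new in the product is a four-membered carbon ring, running C4, C9, C8, C5 and back to C4. C9 and C5 are now ring ketone carbons, each bonded to two ring neighbours and its oxygen; C8 and C4 are now each bonded to four carbons, with C8 keeping its two methyl groups and C4 its methyl and isopropyl groups.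

Gas phase, electronic energies, barriers from the separated molecules; the geometries come from B3LYP-D3(BJ)/def2-SVP. This step's barrier reads 20.8 kcal/mol at M06-2X/def2-TZVP and 19.4 kcal/mol at ωB97M-V/def2-TZVP, a move by -1.4 kcal/mol. Eight of ten of the 99 steps of its class computed alike show a move between -1.3 kcal/mol and +0.2 kcal/mol, with a median of -0.4 kcal/mol: this step lies under the lower end of that span. Between M06-2X/def2-TZVP and ωB97M-V/def2-TZVP the class's median move is small, -0.4 kcal/mol: on a next step of this class computed alike it is the allowance that counts: 0.9 kcal/mol around the barrier at M06-2X/def2-TZVP with the median added, as in eight of ten or more of these steps. On this step itself 20.8 kcal/mol with the median added gives 20.4 kcal/mol, 1.0 kcal/mol from the 19.4 kcal/mol at ωB97M-V/def2-TZVP: outside that allowance; with nothing added the two barriers lie 1.4 kcal/mol apart; this step is one of the 99 steps counted.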